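Start with what is drawn: `COC(=O)[N-:8][N+:2](C)=[CH2:6].Fc1ccccc1[C:9]#[CH:7]>>COC(=O)[N:8]1[N:2](C)[CH2:6][C:9](c2ccccc2F)=[CH:7]1`. The step drawn here, read from left to right, is a 1,3-dipolar cycloaddition of an azomethine imine to an alkyne. The azomethine imine is a chain of three atoms, C6, N2 and N8. C6 is a methylene end, bearing two hydrogens and joined to N2 by a double bond. N2 carries a methyl group and the formal positive charge. N8 carries the formal negative charge and a methoxycarbonyl group, so this nitrogen is the acylated end of the chain. The alkyne has a triple bond between C9 and C7. C7 is its terminal carbon and bears one hydrogen. C9 bears a phenyl ring directly, and that ring has a fluorine on the ring carbon next to the point of attachment. Two bonds form. C6-C9 joins the methylene end to the alkyne carbon that bears the aryl group, and N8-C7 joins the acylated nitrogen to the alkyne carbon that bears hydrogen. C6-N2 drops to a single bond, and C9-C7 drops to a double bond. The product has a five-membered ring and no formal charges. In that ring, C6 is a methylene group bonded to N2 and C9, and C7 is a carbon with one hydrogen, bonded to N8 and double-bonded to C9. Each barrier stands above the separated molecules; barriers are told in electronic energy, at B3LYP-D3(BJ)/def2-SVP; a solvent model enters by single points alone, on the geometries optimised in the gas phase. This step's barrier stands at 3.7 kcal/mol in the gas phase and at 8.0 kcal/mol in a conductor-like polarizable continuum model of acetonitrile; that makes a shift of +4.3 kcal/mol. Looking at all 187 counted steps of this class, eight of ten shifts lie from +1.7 kcal/mol to +5.7 kcal/mol, around a median of +3.1 kcal/mol; this step, itself counted, lies within that span. If a further step of this class is in question, add 3.1 kcal/mol to the value in the gas phase, and the result estimates that step's barrier in the conductor-like model of acetonitrile, in most cases within 2.6 kcal/mol (so far does the span reach from its median); the margin is on the shift alone, not on how true the continuum model is; more than half of the median shift is margin here (2.6 kcal/mol of 3.1 kcal/mol): the direction carries to a further step, the size much less so. On the present step 3.7 kcal/mol plus 3.1 kcal/mol comes out at 6.8 kcal/mol, and the calculation in the conductor-like model of acetonitrile has 8.0 kcal/mol, a distance of 1.2 kcal/mol, inside the margin; had nothing been added, 4.3 kcal/mol would lie between the two.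

How often such an estimate holds was counted on some computed cases of the class; for further cases it may hold less often.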